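`c1c(cc[c:9](-[c:4]2[c:3]([n:5]c3nc(nc(c3c2)OC)C(C)(C)C)-[c:10]2[cH:7]ccc[c:2]2[Cl:8])[cH:1]1)Cl`

A: Begin with C10-C3, the single bond that ties a benzene ring to a fused ring system, and keep the whole drawing in view: `c1c(cc[c:9](-[c:4]2[c:3]([n:5]c3nc(nc(c3c2)OC)C(C)(C)C)-[c:10]2[cH:7]ccc[c:2]2[Cl:8])[cH:1]1)Cl`

B: I read two fused six-membered rings. C3, C4 and N5 belong to one of them, a pyridine ring, and the other is a pyrimidine ring. Its carbon between the two nitrogens holds a tert-butyl group, and a methoxy group sits on the carbon beside the ring fusion.

A: Those groups lie on the far side of the fused system, away from C10-C3. C10 belongs to the benzene ring that turns, and C9 belongs to a second benzene ring, with its own chlorine para to C9.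

B: Which calculation are we reading?

A: The source of the energies and coordinates is a neural network potential, OrbMol v2.

B: What stands on either side of the bond?

A: Around C10-C3, C4 bears an aryl ring, N5 is bare, C2 bears a chlorine and C7 bears a hydrogen.

B: And what kind of motion is it?

A: The motion is a rotation around the bond between two aromatic rings, through the flat form.

B: The drawing leaves two things open. Which edge of the turning ring goes past N5, and does the ring on C4 stay still?

A: At the saddle point C2 faces N5 and C7 faces C4. The group joined through C4-C9 turns as well.

B: How far does the ring travel between the three points?

A: The twist about C10-C3 reads 0° at the saddle, against about 70° at the start and about 70° at the end. The torsion angle C2-C10-C3-C4 is 180° at the transition state.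

B: How tight is the passage on each edge?

A: Where C2 passes N5, Cl8···N5 closes to 2.79 Å in the transition state. At the saddle point, where C7 meets C4, H7···C9 is down to 2.14 Å.

B: And what happens to the bond that carries the turn?

A: C10-C3 is 1.49 Å at the start, 1.51 Å at the saddle point and 1.49 Å at the end.

B: What does the passage cost?

A: Gas-phase electronic energy is meant, measured from the first minimum, unless said otherwise. The turn takes a climb of 13.8 kcal/mol in electronic energy to the saddle point. Counted at the thermal level, it faces a free energy barrier of 14.4 kcal/mol at 298 K (low modes after Grimme). A single initial conformer stands behind the barrier.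

B: Do the start and the end differ in energy?

A: End minus start is 0.0 kcal/mol in electronic energy, too little to call one the lower. In free energy at 298 K the end lies at -0.1 kcal/mol against the start.

B: Was the other passage, with the chlorine-bearing edge going past C4, part of this walk?

A: A second flat form, C2 beside C4, was left out.

B: And what did the calculation learn its energies from?

A: The potential mimics ωB97M-V in def2-TZVPD.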